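What could the forecaster see? I start there. It had the drawn structures, the list of bonds that change, the method and the medium. It had no energy, no length and no frequency from the calculation.

I look at the same drawing. The reactant is `CC(C)CC(=O)C=O`, with labels `C[CH:6](C)[CH2:4][C:7](=O)C=O`. C6 is the tertiary carbon. It carries two methyl groups and H6. C4 is the methylene next to it. C7 is the ketone carbon, and an aldehyde group hangs on its other side. The products are `[CH2:4]=[C:6](C)C` and `O=C[CH:7]=O`. I read off what must happen. C6-H6 breaks. C7-H6 forms. C4-C7 breaks. C6-C4 rises to a double bond. The reacting atoms H6, C6, C4 and C7 close a ring of four atoms at the transition state.

Now the forecast. The forecaster reasoned that a hydrogen bridging two carbons held apart only by C4 would be forced into very acute angles with poor overlap. It reasoned that a four-center shift would lack the stabilization open to a six-center path. The barrier was therefore expected to stand well above the energy cost of the reaction itself. The forecaster thought that the two methyl groups on C6 and the neighbouring carbonyl at C7 would help somewhat, but that they would leave the basic problem in place. The forecaster argued that a strong carbon-carbon bond and a strong tertiary carbon-hydrogen bond would be traded for a pi bond and an aldehyde carbon-hydrogen bond. From that cost and from the constrained ring it expected a late transition state. The hydrogen was expected to sit close to midway between C6 and C7, with both of its bonds stretched.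

That is the guess. I move on to the geometry. I need a starting reference for the bond to hydrogen, and the calculation gives C6-H6 at 1.10 Å at the reactant end of the path. At the saddle point the calculation gives lengths of 1.23 Å for C7-H6 and 1.83 Å for C6-H6 and 1.65 Å for C4-C7 at the transition state. Where does the hydrogen sit? C7-H6 at the transition state, 1.23 Å, is shorter than C6-H6, 1.83 Å. The saddle point has a single imaginary frequency of 611i cm-1, and C6-H6 makes up 82% of the stretching of the three forming and breaking bonds in the imaginary mode.

Next I ask how far each bond has gone. A convention comes with that: by bond order is meant the Wiberg bond order in the IAO basis, by charge the IAO charge, at B3LYP-D3(BJ)/def2-SVP. For the carbon-carbon bond, C4-C7 has made 25% of its change in bond order at the transition state. For the sequence, along the path C6-H6 changes before C4-C7, and along the path C7-H6 changes before C4-C7. On the shape of the path, along the path the bonds change in one stage.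

Now the energies. The convention: energies are given in electronic energy at ωB97M-V/def2-TZVP//B3LYP-D3(BJ)/def2-SVP in the gas phase, unless something else is named, and a barrier is counted from the minimum at the reactant end of the path. The climb comes out as a 67.3 kcal/mol barrier in electronic energy above the minimum at the reactant end of the path at ωB97M-V/def2-TZVP//B3LYP-D3(BJ)/def2-SVP in the gas phase. For the whole step the calculation gives a reaction energy of 26.1 kcal/mol in electronic energy between the minima at the two ends of the path at ωB97M-V/def2-TZVP//B3LYP-D3(BJ)/def2-SVP in the gas phase.

I take the guesses one at a time. On the height: the blind forecast of 72.0 kcal/mol for the barrier in electronic energy above the minimum at the reactant end of the path at ωB97M-V/def2-TZVP//B3LYP-D3(BJ)/def2-SVP in the gas phase came out 4.7 kcal/mol too high. On the place of the saddle point: the blind forecast that the transition state would be late holds: the saddle point is late. On the new bond to hydrogen: the blind forecast of 1.45 Å for C7-H6 at the transition state came out 0.22 Å too long. On the old bond to hydrogen: the forecast of 1.40 Å for C6-H6 came out 0.43 Å too short.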